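`C[CH:7]=[N+:6]=[N-:5].FC(F)(F)[C:8]#[C:4]C(F)(F)F`

Both reactions use the same alkyne, `FC(F)(F)[C:8]#[C:4]C(F)(F)F`, with a trifluoromethyl group on C8 and another on C4. Both also bring a diazo unit, C7, N6 and N5 in a row, and in both the same two bonds form: C7-C8 and N5-C4. The ring that closes holds five atoms, C7, N6, N5, C4 and C8, and C7-N6 drops to a single bond. The C8-C4 triple bond of the alkyne ends up as a ring double bond between the two carbons bearing the trifluoromethyl groups.

The one difference is the group on C7: methyl in `C[CH:7]=[N+:6]=[N-:5]`, acetyl in `CC(=O)[CH:7]=[N+:6]=[N-:5]`. The acetyl case, drawn in full, is `CC(=O)[CH:7]=[N+:6]=[N-:5].FC(F)(F)[C:8]#[C:4]C(F)(F)F>>CC(=O)[C@H:7]1[N:6]=[N:5][C:4](C(F)(F)F)=[C:8]1C(F)(F)F`. Note to self: the change sits directly on C7, an atom that gains a bond, and the carbonyl carbon of the acetyl group is joined straight to that atom.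

Open questions for this pair. How high is each barrier? Does swapping the group on C7 touch only the bond that C7 makes, or N5-C4 as well? Where does each step end?

Barriers, then. Here the level is ωB97M-V/def2-TZVP//B3LYP-D3(BJ)/def2-SVP in the gas phase, energies are told in electronic energy and a barrier is measured from the separated molecules, save where something else is named. In the calculation, from the methyl member to the acetyl member the barrier in electronic energy above the separated molecules at ωB97M-V/def2-TZVP//B3LYP-D3(BJ)/def2-SVP in the gas phase goes up by 7.9 kcal/mol, from 2.8 kcal/mol to 10.7 kcal/mol. For the same two members, the barrier in electronic energy above the separated molecules at B3LYP-D3(BJ)/def2-SVP in the gas phase for the methyl member, -0.4 kcal/mol, is lower than that for the acetyl member, 7.2 kcal/mol.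

Now the transition states, one bond at a time. The group stands on C7, and the new bond at that atom is C7-C8. How long is it in each member? C7-C8 at the transition state of the acetyl member, 2.23 Å, is shorter than that bond at the transition state of the methyl member, 2.31 Å. Then the new bond at the other end of the diazo unit, with N6 between C7 and N5. How long is N5-C4? N5-C4 at the transition state of the methyl member, 2.38 Å, is longer than that bond at the transition state of the acetyl member, 2.28 Å.

Lengths are one view, and bond order is the other. By bond order is meant the Wiberg bond order in the IAO basis, at B3LYP-D3(BJ)/def2-SVP. How far have the two new bonds come in each member, and how evenly? In the calculation, the two members are about the same in the mean share of their change in bond order that the two forming bonds have made and the synchronicity, all at the transition state. And the place of each saddle point along the path? The transition state is early in both members.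

Then the products. Each one carries its group on C7, now a ring carbon with one hydrogen, bonded to N6 and C8. What reaction energy does each member come to? The reaction energy in electronic energy between the separate, relaxed molecules of the two sides at ωB97M-V/def2-TZVP//B3LYP-D3(BJ)/def2-SVP in the gas phase for the methyl member, -66.1 kcal/mol, is lower than that for the acetyl member, -54.0 kcal/mol.

Does the N5-C4 distance at the transition state go along with the barrier in this pair?

In this pair the lower barrier in electronic energy above the separated molecules at ωB97M-V/def2-TZVP//B3LYP-D3(BJ)/def2-SVP in the gas phase goes with the longer N5-C4 distance at the transition state.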